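On the drawing `Clc1ccc([C:2]#[N+:3][S-:7])cc1.c1coc([C:1]#[CH:9])c1>>Clc1ccc(-[c:2]2[n:3][s:7][c:1](-c3ccco3)[cH:9]2)cc1` I have two new bonds to make, C2-C9 and S7-C1. No drawn bond breaks outright. The nitrile sulfide brings C2 bonded to N3 and N3 bonded to S7, with a formal plus charge on N3 and a formal minus charge on S7. C2 carries the chlorophenyl group, and C2-N3 is drawn as a triple bond. The alkyne brings C1 and C9, also joined by a triple bond; C1 carries the furan ring and C9 carries the hydrogen. Reading across the arrow, S7 ends up bonded to the carbon with the furan ring, and C2 to the carbon with the hydrogen. The product has a five-membered ring with sulfur and nitrogen side by side, and it carries the chlorophenyl group and the furan ring.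

As drawn, from left to right, this step is a 1,3-dipolar cycloaddition of a nitrile sulfide to an alkyne.

Someone deciding whether to set this up wants one thing from the calculation: how high is the barrier? And once somebody quotes a figure, what exactly is it a figure of? How far does it move if the geometries stay put and the method changes?

Ground rules come with any figure, and here energies are given in electronic energy at ωB97M-V/def2-TZVP//B3LYP-D3(BJ)/def2-SVP in the gas phase, unless something else is named, and a barrier is counted from the separated molecules. The saddle point of this step shows a barrier of 10.4 kcal/mol in electronic energy above the separated molecules at ωB97M-V/def2-TZVP//B3LYP-D3(BJ)/def2-SVP in the gas phase.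

That is one figure for one structure. Now I leave the structures alone and swap the method used to price them. With the saddle point and the minima on both sides kept as optimised at B3LYP-D3(BJ)/def2-SVP, the barrier in electronic energy above the separated molecules in the gas phase comes to 6.1 kcal/mol at B3LYP-D3(BJ)/def2-SVP, 10.0 kcal/mol at M06-2X/6-31G(d), 11.9 kcal/mol at M06-2X/def2-TZVP, 12.3 kcal/mol at ωB97X-D/6-311+G(d,p) and 10.4 kcal/mol at ωB97M-V/def2-TZVP. Next I line each one up against the method that produced the geometries. For the first comparison, in electronic energy in the gas phase, the change from B3LYP-D3(BJ)/def2-SVP to M06-2X/6-31G(d)//B3LYP-D3(BJ)/def2-SVP raises the barrier, counted from the separated molecules, by 3.9 kcal/mol. For the second, in electronic energy in the gas phase, the change from B3LYP-D3(BJ)/def2-SVP to M06-2X/def2-TZVP//B3LYP-D3(BJ)/def2-SVP raises the barrier, counted from the separated molecules, by 5.8 kcal/mol. For the third, in electronic energy in the gas phase, the change from B3LYP-D3(BJ)/def2-SVP to ωB97X-D/6-311+G(d,p)//B3LYP-D3(BJ)/def2-SVP raises the barrier, counted from the separated molecules, by 6.2 kcal/mol.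

Then comes the other end of the path. Where does the step lead once both bonds are made and the ring is closed?

The closed ring comes with a -73.0 kcal/mol reaction energy in electronic energy between the minima at the two ends of the path at B3LYP-D3(BJ)/def2-SVP in the gas phase. The step shows a -81.5 kcal/mol reaction energy in electronic energy between the minima at the two ends of the path at ωB97M-V/def2-TZVP//B3LYP-D3(BJ)/def2-SVP in the gas phase.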